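`C[C:3]1=[CH:2][C@H:9]2[C:11](=O)[O:4][C@@H:6]1[C:7](C1CC1)=[CH:10]2`

A methyl group sits on C3 and a cyclopropyl group on C7, and both of these ring carbons stand next to C6, the bridgehead that carries the ester oxygen O4. The other bridgehead, C9, carries the carbonyl carbon C11 and one hydrogen, and its ring neighbours C2 and C10 carry only hydrogen. The step as drawn is `C[C:3]1=[CH:2][C@H:9]2[C:11](=O)[O:4][C@@H:6]1[C:7](C1CC1)=[CH:10]2>>C[c:3]1[cH:2][cH:9][cH:10][c:7](C2CC2)[cH:6]1.O=[C:11]=[O:4]`. C3 is double-bonded to C2 and C7 to C10, and the six-membered carbon ring C2, C3, C6, C7, C10, C9 holds two double bonds. Two bridging atoms, C11 and O4, tie C9 to C6 across that ring. Two bonds must break, C9-C11 and C6-O4. On the product side C11 and O4 have left as carbon dioxide, and the carbon ring has become a benzene ring with its methyl and cyclopropyl groups meta to each other.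

As drawn, from left to right, this step is a retro-Diels-Alder loss of carbon dioxide from the bicyclic adduct of a 2-pyrone and an alkyne.

From these structures one would expect a strongly downhill step. The forecaster reasoned that a benzene ring and free carbon dioxide would be very stable products. It pictured the bridged lactone as a high-energy starting point. For the climb, the forecaster expected help from the benzene ring as it began to appear at the saddle point. It judged that the methyl and cyclopropyl groups would help only slightly. The forecaster argued that breaking a strong carbon-oxygen bond would add to the cost.

Now the pass itself needs a height. What follows is electronic energy at ωB97M-V/def2-TZVP on geometries from B3LYP-D3(BJ)/def2-SVP in the gas phase wherever nothing else is named, with each barrier counted from the reactant at its lowest located minimum. The calculation finds a barrier of 21.0 kcal/mol in electronic energy above the reactant at its lowest located minimum at ωB97M-V/def2-TZVP//B3LYP-D3(BJ)/def2-SVP in the gas phase. The blind forecast of 28.0 kcal/mol for the barrier in electronic energy above the reactant at its lowest located minimum at ωB97M-V/def2-TZVP//B3LYP-D3(BJ)/def2-SVP in the gas phase came out 7.0 kcal/mol too high.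

That bare figure is the first rung of a ladder, and the same saddle point can be quoted on each rung. The next rung is a barrier of 19.1 kcal/mol in electronic energy with zero-point energy above the reactant at its lowest located minimum at ωB97M-V/def2-TZVP//B3LYP-D3(BJ)/def2-SVP in the gas phase. Above it stands a barrier of 19.3 kcal/mol in enthalpy above the reactant at its lowest located minimum at ωB97M-V/def2-TZVP//B3LYP-D3(BJ)/def2-SVP in the gas phase. The free energy of activation is the difference in free energy between the saddle point and the starting material, the quantity that sets the rate of a step. The computed pass on this rung shows a barrier of 18.8 kcal/mol in free energy (harmonic, 1 atm) above the reactant at its lowest located minimum at ωB97M-V/def2-TZVP//B3LYP-D3(BJ)/def2-SVP in the gas phase. Changing how the low modes are handled gives a barrier of 18.9 kcal/mol in free energy (low modes after Grimme, 1 atm) above the reactant at its lowest located minimum at ωB97M-V/def2-TZVP//B3LYP-D3(BJ)/def2-SVP in the gas phase. Changing the standard state as well gives a barrier of 18.9 kcal/mol in free energy (low modes after Grimme, 1 M) above the reactant at its lowest located minimum at ωB97M-V/def2-TZVP//B3LYP-D3(BJ)/def2-SVP in the gas phase.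

What remains is where the step leads. The path ends with a reaction energy of -44.7 kcal/mol in electronic energy between the minima at the two ends of the path at ωB97M-V/def2-TZVP//B3LYP-D3(BJ)/def2-SVP in the gas phase. The same path shows a reaction energy of -50.1 kcal/mol in electronic energy between the minima at the two ends of the path at B3LYP-D3(BJ)/def2-SVP in the gas phase. The step has a reaction energy of -40.9 kcal/mol in electronic energy between the separate, relaxed molecules of the two sides at ωB97M-V/def2-TZVP//B3LYP-D3(BJ)/def2-SVP in the gas phase. The blind forecast of -36.0 kcal/mol for the reaction energy in electronic energy between the separate, relaxed molecules of the two sides at ωB97M-V/def2-TZVP//B3LYP-D3(BJ)/def2-SVP in the gas phase came out 4.9 kcal/mol too high.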